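A: On seeing the two structures, the forecaster thought of a shift of the methoxy group from one carbon to the other, with nitrogen between them. The forecaster reasoned that both carbons carry the same set of groups, so that the two sides would be alike in constitution.

B: Let me read the drawing myself. The reactant is `C[O:6][C@@:5](C)(O)/[N:8]=[C:3](/C)O` and the product is `C[O:6][C@:3](C)(O)/[N:8]=[C:5](/C)O`. C5-O6 breaks and C3-O6 forms. C3, N8, C5 and O6 make up a ring of four atoms at the saddle point. What did the forecaster make of that ring?

A: The forecaster pictured the methoxy oxygen as a bridge between the two carbons. It reasoned that each hydroxyl group could feed its own carbon as the bond to O6 weakens, so that the carbons would turn partly cationic and the oxygen partly negative. The forecaster argued that this would ease the cost, but that a four-membered arrangement with two stretched bonds should stay expensive where nothing around it steadies the separated charge. The expected barrier was set on those grounds.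

B: And the geometry?

A: The forecaster reasoned that symmetry would make the transition state central, with the two carbon-oxygen distances expected to be equal. It reasoned that each distance should be stretched beyond a single bond yet should stop short of full separation.

B: Now to what the calculation gives. Geometry before energy, please.

A: The calculation places C3-O6 at 2.08 Å and C5-O6 at 2.09 Å at the transition state. A word on terms: by bond order is meant the Wiberg bond order in the IAO basis, by charge the IAO charge, at B3LYP-D3(BJ)/def2-SVP on the data set's geometries. The bridge then shows C3-O6 with a bond order of 0.32 at the transition state and C5-O6 with a bond order of 0.32.

B: What of the bonds to nitrogen?

A: The calculation gives C3-N8 with a bond order of 1.43 and C5-N8 with a bond order of 1.27.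

B: And the charges on the bridge?

A: The calculation finds a charge of 0.47 e on C3, a charge of 0.49 e on C5 and a charge of -0.58 e on O6.

B: How far has each bond to oxygen come?

A: In shares of the change, C3-O6 stands at 33% of its change in bond order, and C5-O6 stands at 67% of its change in bond order. As a mean, on average the two forming and breaking bonds stand at 50% of their change in bond order.

B: Then the energies. Say how they are counted.

A: The convention is this: barriers are counted from the reactant as the data set optimised it on its own; unless something else is named they are given in electronic energy, in the gas phase, at B3LYP-D3/TZVP. The energies are the RGD1 data set's own, at B3LYP-D3/TZVP; the set assigned the saddle point to this reaction with a trained classifier and reports no path followed from it at a DFT level; bond orders and charges are ours, at B3LYP-D3(BJ)/def2-SVP on the data set's geometries. For the shift the calculation gives a barrier of 43.5 kcal/mol in electronic energy at B3LYP-D3/TZVP in the gas phase (above the reactant as the data set optimised it on its own).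

B: How do the two sides compare?

A: The calculation gives a reaction energy of -0.8 kcal/mol in electronic energy at B3LYP-D3/TZVP in the gas phase (between the molecules of the two sides, each as the data set optimised it on its own). For the back reaction it gives a 44.2 kcal/mol reverse barrier in electronic energy at B3LYP-D3/TZVP in the gas phase (above the product as the data set optimised it on its own).

B: Take the guesses one at a time. The height?

A: On the height, the blind forecast of 36.0 kcal/mol for the barrier in electronic energy at B3LYP-D3/TZVP in the gas phase (above the reactant as the data set optimised it on its own) came out 7.5 kcal/mol too low.

B: The position of the saddle point?

A: On that, the blind forecast that the transition state would be central holds: the saddle point is central.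

B: The forming bond?

A: For its length, the blind forecast of 2.00 Å for C3-O6 at the transition state came out 0.08 Å too short, which counts as a hit.

B: And the breaking one?

A: For that length, the forecast of 2.00 Å for C5-O6 came out 0.09 Å too short, which counts as a hit.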